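On seeing the structures, the forecaster thought of a fragmentation in which a hydrogen is handed round a ring of six atoms. The starting material is `C[C@H]1CN1CC#N`, written with labels as `C[C@H:6]1C[N:9]1[CH2:1][C:5]#[N:8]`. It is a three-membered ring holding N9 and C6, with a methyl group and H6 on C6 and a cyanomethyl arm on N9. That arm runs from N9 through C1 and C5 to the nitrile nitrogen N8. The six atoms H6, C6, N9, C1, C5 and N8 make up the ring of reacting atoms. On paper, N8-H6 forms, C6-H6 breaks and N9-C1 breaks. What is left is `C[C:6]1=[N:9]C1`, in which C6-N9 rises to a double bond inside the small ring, and the fragment `[CH2:1]=[C:5]=[NH:8]`, which carries the former H6 on N8 and in which C1-C5 rises to a double bond and C5-N8 drops from a triple to a double bond.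

The forecaster reasoned that a nitrile would be a poor place to deliver a hydrogen, and that turning it into the cumulated fragment would cost bond energy. It thought that a double bond inside a three-membered ring would make the ring side costly as well. The forecaster held that the lone pair on N9 could help to push C1 out once H6 began to move. It judged that the methyl group on C6 would give some help to the new double bond, and that this help would not change the outcome. From all this the forecaster expected a barrier above those of ordinary thermal pericyclic steps. The forecaster argued that a step leading to energetic products should have a late transition state. It expected C6-H6 and N9-C1 to be stretched beyond their normal lengths there.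

Now to what the calculation gives, geometry before energy. At the start it finds C6-H6 measuring 1.10 Å at the reactant end of the path and N9-C1 measuring 1.45 Å. The saddle point has N8-H6 at 1.18 Å and C6-H6 at 1.52 Å and N9-C1 at 2.15 Å at the transition state. It is marked by a single imaginary frequency of 769i cm-1, and the path runs in one stage. As to which atoms move in that vibration, of the stretching of the three forming and breaking bonds in the imaginary mode, C6-H6 makes up 65%.

How far has the bonding changed at that point? A word on the measures used: bond orders are Wiberg bond orders in the IAO basis and charges are IAO charges, at B3LYP-D3(BJ)/def2-SVP. By that measure, the three forming and breaking bonds have made 67% of their change in bond order on average at the transition state. The calculation also gives a synchronicity of 0.98 at the transition state. According to the calculation, the bond order of N9-C1 at the transition state, 0.35, is larger than that of C6-H6, 0.28. The bond being made shows a bond order of 0.59 for N8-H6 at the transition state. In the skeleton, the calculation finds a bond order of 1.47 for C6-N9 and a bond order of 1.55 for C1-C5. The travelling hydrogen carries a charge of 0.12 e on H6 at the reactant end of the path and then a charge of 0.20 e on H6 at the transition state.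

With the geometry in hand, the question is how high the climb is. The convention comes before any figure: unless something else is named, an energy here is an electronic energy at ωB97M-V/def2-TZVP on geometries from B3LYP-D3(BJ)/def2-SVP in the gas phase, and a barrier is counted from the minimum at the reactant end of the path. The calculation gives a barrier of 72.8 kcal/mol in electronic energy above the minimum at the reactant end of the path at ωB97M-V/def2-TZVP//B3LYP-D3(BJ)/def2-SVP in the gas phase. For the whole step it gives a reaction energy of 40.1 kcal/mol in electronic energy between the minima at the two ends of the path at ωB97M-V/def2-TZVP//B3LYP-D3(BJ)/def2-SVP in the gas phase.

That leaves the guesses, taken one at a time. On the height of the climb: the blind forecast of 52.0 kcal/mol for the barrier in electronic energy above the minimum at the reactant end of the path at ωB97M-V/def2-TZVP//B3LYP-D3(BJ)/def2-SVP in the gas phase came out 20.8 kcal/mol too low. On where the saddle point lies along the way: the blind forecast that the transition state would be late holds: this is a late transition state. On the bond from carbon to the travelling hydrogen: the blind forecast of 1.38 Å for C6-H6 at the transition state came out 0.14 Å too short, which counts as a hit. On the bond holding the arm to the ring nitrogen: the forecast of 2.05 Å for N9-C1 came out 0.10 Å too short, which counts as a hit.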